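Read from the drawing, the case is `C[C@@H:7]1[CH:5]=[C:6](Br)[CH2:1][S:4]1(=O)=O>>C/[CH:7]=[CH:5]/[C:6](Br)=[CH2:1].O=[S:4]=O`. The reactant is a five-membered ring with sulfur as its one heteroatom. S4 carries two oxygens, each doubly bonded, and it is joined to two ring carbons, C7 and C1. C7 bears a methyl group and one hydrogen and is a stereocentre. C1 is a methylene carbon. Between them lies the ring's one carbon-carbon double bond, C5-C6, with one hydrogen on C5 and the bromine on C6. The two substituents thus sit at different kinds of position: the methyl group on a carbon attached to sulfur, the bromine on a carbon of the double bond, next to C1.

Across the arrow stand the diene `[CH2:1]=[C:6](Br)/[CH:5]=[CH:7]/C` and sulfur dioxide, `O=[S:4]=O`. Counting atoms, nothing is added and nothing is missing: the four ring carbons become the chain C7, C5, C6, C1 of the diene, and S4 departs with both its oxygens. Setting the two sides against each other gives the list of changes. C7-S4 breaks. C1-S4 breaks. These are the two bonds that break, and no bond forms between atoms that were previously unconnected. C7-C5 rises to a double bond, C6-C1 rises to a double bond, and C5-C6 drops to a single bond. The bromine stays on C6 and the methyl group on C7, and the bonds that hold these two groups are absent from the list. The C7-C5 double bond is drawn trans, with the methyl group and C6 on opposite sides of it; C7, a stereocentre in the ring, is a doubly bonded carbon in the diene. How high is the barrier to this loss of sulfur dioxide?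

No structure was relaxed in a solvent: each number there rests on single points at the gas-phase geometries and is set against the gas phase; energies are electronic, at B3LYP-D3(BJ)/def2-SVP, the barrier counted from the minimum at the reactant end of the path; 0.5 kcal/mol or less counts as about the same. For this step the calculation gives a barrier of 19.4 kcal/mol in the gas phase. In kcal/mol, acetonitrile moves the barrier up 0.1 in the conductor-like model and 0.0 in SMD, toluene up 0.1 and 0.0: none by more than 0.5, so all four count as about the same as in the gas phase. Charges are IAO charges. The labelled atoms are, as drawn, the ring atoms S4, C7, C5, C6 and C1, at which C7-S4 and C1-S4 break, C7-C5 and C6-C1 rise to double bonds and C5-C6 drops to a single bond. The labelled atoms bear 0.60 e less charge, whatever its sign, at the transition state than at the reactant end of the path. Take the 7,221 steps computed alike whose labelled atoms bear over 0.10 e less charge, signs aside, at the transition state: in every 100 of them acetonitrile in the conductor-like model lowers the barrier in 31, leaves it about the same in 37 and raises it in 32; this step is among the 37 with about the same barrier; in SMD acetonitrile leaves this step's barrier about the same. This step's gas-phase barrier is better taken from ωB97M-V/def2-TZVP, which on the same geometries gives 32.6 kcal/mol.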